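Question: for the hydrogen shift `CO[CH2:9]/[CH:7]=[CH:2]\[CH:6]=[CH2:8]>>CO/[CH:9]=[CH:7]/[CH:2]=[CH:6]\[CH3:8]`, what would one forecast from the structures alone, and what does the calculation give?

On seeing the structures, the forecaster thought of a hydrogen walking from one end of a five-carbon chain to the other. As drawn, H9 sits on C9, the saturated carbon that bears the methoxy group, and the chain runs from C9 through C7, C2 and C6 to the methylene end C8. H9-C9 breaks and H9-C8 forms. C9-C7 rises to a double bond and so does C2-C6. C7-C2 drops to a single bond, and C6-C8 drops to a single bond as well. The reactant is `C=C/C=C\COC` and the product is `C/C=C\C=C\OC`, in which the methoxy group stands on an alkene carbon.

The forecaster reasoned that the oxygen lone pair would spread into the diene of the product and that this diene would carry more substituents. It reasoned that the step should therefore release energy. From this the forecaster inferred that the transition state should look like the reactant and should be early. The forecaster expected the migrating hydrogen to lie roughly midway between the two ends of the chain, with both partial bonds stretched. Because the step was thought to release energy, the bond to C9 was expected to be the shorter one and the bond to C8 the longer one. The forecaster also argued that the lone pair could support positive character on the carbon giving up the hydrogen, so that the barrier should come out somewhat below that of a chain without the methoxy group.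

Now the calculation. According to it, the path runs in one stage. At the start the calculation gives H9-C9 at 1.11 Å at the reactant end of the path. The saddle point shows lengths of 1.46 Å for H9-C8 and 1.41 Å for H9-C9 at the transition state. For what comes next, bond orders are Wiberg bond orders in the IAO basis and charges are IAO charges, at B3LYP-D3(BJ)/def2-SVP. On the migrating hydrogen the calculation finds a bond order of 0.47 for H9-C9 at the transition state and a bond order of 0.44 for H9-C8. As a measure of progress, the two forming and breaking bonds have made 47% of their change in bond order on average. The calculation also gives a synchronicity of 0.96 at the transition state.

For the energies a convention is needed: energies are given in free energy (low modes after Grimme, 1 M) at ωB97M-V/def2-TZVP//B3LYP-D3(BJ)/def2-SVP in the gas phase, unless something else is named, and a barrier is counted from the minimum at the reactant end of the path. The calculation gives a barrier of 31.5 kcal/mol in free energy (low modes after Grimme, 1 M) above the minimum at the reactant end of the path at ωB97M-V/def2-TZVP//B3LYP-D3(BJ)/def2-SVP in the gas phase. For the whole step it gives a reaction energy of -6.7 kcal/mol in free energy (low modes after Grimme, 1 M) between the minima at the two ends of the path at ωB97M-V/def2-TZVP//B3LYP-D3(BJ)/def2-SVP in the gas phase.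

The verdicts, guess by guess. On the forming bond, the blind forecast of 1.48 Å for H9-C8 at the transition state came out 0.02 Å too long, which counts as a hit. On the breaking bond, the forecast of 1.38 Å for H9-C9 came out 0.03 Å too short, which counts as a hit. On the place of the saddle point along the path, the blind forecast that the transition state would be early does not hold: this is a central transition state. On the height of the climb, the blind forecast of 32.0 kcal/mol for the barrier in free energy (low modes after Grimme, 1 M) above the minimum at the reactant end of the path at ωB97M-V/def2-TZVP//B3LYP-D3(BJ)/def2-SVP in the gas phase came out 0.5 kcal/mol too high, which counts as a hit.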